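`COCC[CH:3]=[O+:6][BH3-:8]`

Note to self, reacting atoms first. C3 carries one hydrogen and a two-carbon chain that ends in a methoxy group, and it is double-bonded to O6. O6 bears a formal plus charge and is bonded to B8, which bears a formal minus charge and three hydrogens, H8 among them. As drawn: `COCC[CH:3]=[O+:6][BH3-:8]>>COCC[CH2:3][O:6][BH2:8]`. The step drawn here, read from left to right, is a hydride shift from boron to carbon in the Lewis adduct of a borane and a carbonyl compound. The reactant is one molecule, an aldehyde whose oxygen is bonded to boron. The bond C3-H8 forms and B8-H8 breaks. C3-O6 drops to a single bond. In the product, C3 has two hydrogens, the chain and O6. O6 has single bonds to C3 and B8, and B8 has two hydrogens. Neither O6 nor B8 carries a formal charge there. Each barrier stands above the reactant at its lowest located minimum; the level is B3LYP-D3(BJ)/def2-SVP throughout, and the kind of energy is electronic; nothing was optimised in a solvent model: the gas-phase geometries are kept, and the energy in such a model is computed on them as they are. For this step a barrier of 15.1 kcal/mol in the gas phase stands beside one of 18.4 kcal/mol in a conductor-like polarizable continuum model of acetonitrile: a change of +3.3 kcal/mol. Looking at all 257 counted steps of this class, the same change of medium shifts the barrier by +2.8 kcal/mol in the median, and by +2.0 kcal/mol to +3.4 kcal/mol in eight of ten; this step belongs to those counted and lies within that span. For a further step that belongs to this class, the estimate of the barrier in the conductor-like model of acetonitrile is the value in the gas phase plus 2.8 kcal/mol, the margin being 0.8 kcal/mol (so far does the span reach from its median); the margin takes up the spread of the shift: how near a continuum model comes to a real solvent is another matter. With this step's own numbers the rule reads 15.1 kcal/mol plus 2.8 kcal/mol, or 17.9 kcal/mol; in the conductor-like model of acetonitrile the calculation finds 18.4 kcal/mol; the gap, 0.5 kcal/mol, lies inside the margin; the barrier in the gas phase, left as it is, lies 3.3 kcal/mol from the value computed in the conductor-like model of acetonitrile.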